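`[CH2:7]=[NH+:9][CH2-:2].CC(C)O[CH:8]=[C:6](C)C`

As drawn, the two reactions share one dipole and one alkene frame. The dipole `C=[NH+][CH2-]` adds to an alkene whose C6 carries two methyl groups, as in `[CH2:7]=[NH+:9][CH2-:2].CC(C)O[CH:8]=[C:6](C)C>>CC(C)O[C@@H:8]1[CH2:2][NH:9][CH2:7][C:6]1(C)C` and in `[CH2:7]=[NH+:9][CH2-:2].C[C:6](C)=[CH:8]C1CCC1>>C[C:6]1(C)[CH2:7][NH:9][CH2:2][C@@H:8]1C1CCC1`. The other alkene carbon, C8, carries one hydrogen and the group that varies: an isopropoxy group in the one member, joined through its oxygen, and a cyclobutyl group in the other, joined through a ring carbon. Two bonds form: C7-C6 closes at the carbon with the two methyl groups, and C2-C8 closes at the carbon with the varied group. C6-C8 drops to a single bond, as does C7-N9, and C2, N9, C7, C6 and C8 end up in a five-membered ring. The varied group therefore sits on an atom that gains a bond.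

The forecaster expected the cyclobutyl group to leave a plain trisubstituted alkene. The forecaster reasoned that the oxygen on C8 would make the partner an enol ether able to act as a nucleophile through C6 toward C7. The forecaster pictured the ether oxygen close to the hydrogen on N9, and it expected that contact to hold the partners together. Both effects should pull the transition state down, and the cost of the isopropoxy group should be no worse than that of the cyclobutyl ring. The forecaster concluded that the isopropoxy member would have the lower barrier, and it guessed a size for the gap.

Unless something else is named, an energy here is an electronic energy at ωB97M-V/def2-TZVP on geometries from B3LYP-D3(BJ)/def2-SVP in the gas phase and a barrier is counted from the separated molecules. As to the two barriers, the blind forecast that the isopropoxy member would have the lower barrier does not hold: the barrier in electronic energy above the separated molecules at ωB97M-V/def2-TZVP//B3LYP-D3(BJ)/def2-SVP in the gas phase for the cyclobutyl member, 3.1 kcal/mol, is lower than that for the isopropoxy member, 4.7 kcal/mol. The blind forecast of 3.0 kcal/mol for the gap by which the isopropoxy member would lie below the other, both barriers taken in electronic energy above the separated molecules at ωB97M-V/def2-TZVP//B3LYP-D3(BJ)/def2-SVP in the gas phase, came out 4.6 kcal/mol too large. In the direct comparison, the barrier in electronic energy above the separated molecules at ωB97M-V/def2-TZVP//B3LYP-D3(BJ)/def2-SVP in the gas phase of the cyclobutyl member lies 1.6 kcal/mol below that of the isopropoxy member.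

Each transition state is endo, and in each the reacting atoms form a ring of five atoms. Bond orders are Wiberg bond orders in the IAO basis and charges are IAO charges, at B3LYP-D3(BJ)/def2-SVP. The varied group stands on C8. The question to put to each member is how C2-C8 stands beside C7-C6. In the calculation, at the transition state of the isopropoxy member, C7-C6 and C2-C8 are about equally far along. In the other structure, at the transition state of the cyclobutyl member, C2-C8 and C7-C6 are about equally far along. The transition state is early in both members, and the two members are about the same in the mean share of their change in bond order that the two forming bonds have made and the synchronicity, all at the transition state.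

The charges on the reacting carbons come next, beginning at the atom that bears the varied group. On C8 itself, the charge on C8 at the transition state of the isopropoxy member, 0.02 e, is more positive than that at the transition state of the cyclobutyl member, -0.17 e. At its alkene neighbour, the charge on C6 at the transition state of the cyclobutyl member, 0.00 e, is more positive than that at the transition state of the isopropoxy member, -0.04 e. On the dipole, at the end that bonds to C8, the charge on C2 at the transition state of the isopropoxy member, -0.32 e, is more negative than that at the transition state of the cyclobutyl member, -0.29 e. The other end of the dipole appears as C7 with a charge of -0.28 e at the transition state of the isopropoxy member, beside C7 with a charge of -0.30 e at the transition state of the cyclobutyl member.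

At the far end of the step stands the five-membered ring, and there the reaction energy in electronic energy between the separate, relaxed molecules of the two sides at ωB97M-V/def2-TZVP//B3LYP-D3(BJ)/def2-SVP in the gas phase for the isopropoxy member, -69.6 kcal/mol, is higher than that for the cyclobutyl member, -71.5 kcal/mol. Finally, the barrier in electronic energy above the separated molecules at B3LYP-D3(BJ)/def2-SVP in the gas phase for the cyclobutyl member, 0.6 kcal/mol, is lower than that for the isopropoxy member, 2.4 kcal/mol.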